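`Clc1ccc(-c2ccccc2[C:5]2=[CH:8][C:6](=[O:2])[C:7](=[O:9])[O:10]2)cc1`

Of the bonds O10-C7, C7-C6, O10-C5, C7-O9, C6-C8 and C8-C5, which have to be broken and which stay in place with a new order in this reaction: `Clc1ccc(-c2ccccc2[C:5]2=[CH:8][C:6](=[O:2])[C:7](=[O:9])[O:10]2)cc1>>Clc1ccc(-c2ccccc2[C:5]([CH:8]=[C:6]=[O:2])=[O:10])cc1.[C-:7]#[O+:9]`? The step drawn here, read from left to right, is a loss of carbon monoxide from a furan-2,3-dione to an alpha-oxoketene.

What is the reactant? Its central ring has five atoms: C5, C8, C6, C7 and O10. C5 and C8 are joined by a double bond, and C8 bears the one hydrogen on this ring. C6 and C7 are neighbours, and each bears an oxygen outside the ring by a double bond: O2 on C6, O9 on C7. O10 is the ring oxygen, joined to C5 and to C7.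

What else sits at the reacting atoms? C5 bears a benzene ring. At the ortho position of that ring stands a second benzene ring, with a chlorine para to the link between the two. C6 and C7 bear no group beyond their oxygens and ring neighbours.

Which bonds are lost? O10-C7 breaks and C7-C6 breaks. These two bonds are the ones that tie C7 into the ring. The ring opens, and C7 departs with O9 as carbon monoxide, `[C-:7]#[O+:9]`, in which C7-O9 rises to a triple bond.

What is new in the open chain, `[O:2]=[C:6]=[CH:8][C:5](=[O:10])c1ccccc1-c1ccc(Cl)cc1`? O10-C5 rises to a double bond, which makes C5 a ketone carbon bearing the biaryl group. C8-C5 drops to a single bond and C6-C8 rises to a double bond. C6 now bears two double bonds, one to C8 and one to O2, and ends the chain as the ketene carbon.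

Counted from the reactant at its lowest located minimum: electronic energies, gas phase, geometries from B3LYP-D3(BJ)/def2-SVP throughout. This step's barrier reads 28.8 kcal/mol at B3LYP/def2-SVP and 28.3 kcal/mol at B3LYP-D3(BJ)/def2-SVP, a move by -0.5 kcal/mol. Eight of ten of the 219 steps of its class computed alike show a move between -1.0 kcal/mol and -0.2 kcal/mol, with a median of -0.5 kcal/mol: this step lies inside that span. Between B3LYP/def2-SVP and B3LYP-D3(BJ)/def2-SVP the class's median move is small, -0.5 kcal/mol: on a next step of this class computed alike it is the allowance that counts: 0.5 kcal/mol around the barrier at B3LYP/def2-SVP with the median added, as in eight of ten or more of these steps. For this step too the sum came within the allowance: 28.3 kcal/mol, 0.0 kcal/mol from its barrier at B3LYP-D3(BJ)/def2-SVP.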